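The forecaster could see the structures and the bonds that change, and it could see no number from the calculation. The reaction as drawn is `FC(F)(F)[C:3]([CH:2]=[CH2:5])=[CH2:4].O=C1OCC[C:7]1=[CH2:1]>>O=C1OCC[C@@:7]12[CH2:5][CH:2]=[C:3](C(F)(F)F)[CH2:4][CH2:1]2`. As drawn, from left to right, this step is a Diels-Alder reaction. Partner A is `[CH2:5]=[CH:2][C:3](=[CH2:4])C(F)(F)F`, which bears C2, C3, C4 and C5, and partner B is `[CH2:1]=[C:7]1CCOC1=O`, which bears C1 and C7.

What can be read off the drawing? Two bonds form, C5-C7 and C4-C1, and they close a ring of six carbons. C2-C3 rises to a double bond, while C5-C2, C3-C4 and C7-C1 each drop to a single bond. The trifluoromethyl group stands on C3. C7 belongs to the lactone ring and is joined to the carbonyl carbon, and C1 is the methylene end of the exocyclic double bond.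

What would somebody expect from these structures alone? The forecaster reasoned that the ester carbonyl would polarise the double bond of partner B and leave C1 as the end most open to attack. It reasoned that the trifluoromethyl group would pull electron density out of partner A. The forecaster reasoned that mild deactivation of both partners should raise the barrier, but it was mistaken about partner B, which the conjugated ester carbonyl activates as a dienophile. It expected C4-C1 to be the short forming bond because C1 should be the unsubstituted end. It expected C5-C7 to stay long, since the lactone ring should encumber C7 and the carbonyl should stabilise a developing negative charge there. The forecaster concluded that one short bond and one long bond would make a central transition state.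

What kind of point does the calculation locate? The transition state is the exo one, with a ring of six reacting atoms. The optimised saddle point has a single imaginary frequency of 443i cm-1, and the path runs in one stage.

How long are the forming bonds there? At the methylene end of partner B, the optimised structure has C4-C1 at 2.08 Å at the transition state. The forecast of 2.15 Å for C4-C1 was 0.07 Å too long, which counts as a hit. At the ring carbon of partner B, the calculation places C5-C7 at 2.52 Å. The forecast of 2.45 Å for C5-C7 was 0.07 Å too short, which counts as a hit. As for the motion across the saddle point, C4-C1 makes up 68% of the stretching of the two forming bonds in the imaginary mode, and C5-C7 makes up 32% of the stretching of the two forming bonds in the imaginary mode.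

How high is the saddle point? Unless something else is named, an energy here is an electronic energy at M06-2X/def2-TZVP on geometries from B3LYP-D3(BJ)/def2-SVP in the gas phase, and a barrier is counted from the separated molecules. Going by the calculation, the barrier in electronic energy above the separated molecules in the gas phase, always with the saddle point and the minima on both sides as optimised at B3LYP-D3(BJ)/def2-SVP, comes to 7.6 kcal/mol at B3LYP-D3(BJ)/def2-SVP, 11.0 kcal/mol at M06-2X/6-31G(d), 5.9 kcal/mol at PBE0-D3(BJ)/def2-SVP, 9.0 kcal/mol at PBE0-D3(BJ)/def2-TZVP and 14.5 kcal/mol at M06-2X/def2-TZVP. The blind forecast of 22.0 kcal/mol for the barrier in electronic energy above the separated molecules at M06-2X/def2-TZVP//B3LYP-D3(BJ)/def2-SVP in the gas phase was 7.5 kcal/mol too high.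

What goes into that height? Bending the two molecules takes 18.0 kcal/mol of electronic energy to distort partner A into its transition-state shape at B3LYP-D3(BJ)/def2-SVP in the gas phase and 9.9 kcal/mol of electronic energy to distort partner B into its transition-state shape at B3LYP-D3(BJ)/def2-SVP in the gas phase. Against that stands an electronic interaction energy of -20.4 kcal/mol between the two distorted partners at the transition state at B3LYP-D3(BJ)/def2-SVP in the gas phase. Across the frontier orbitals, the computed values are a gap of 5.7 eV from the HOMO of partner A to the LUMO of partner B at B3LYP-D3(BJ)/def2-SVP and a gap of 5.9 eV from the HOMO of partner B to the LUMO of partner A at B3LYP-D3(BJ)/def2-SVP. The step as a whole has a reaction energy of -49.0 kcal/mol in electronic energy between the separate, relaxed molecules of the two sides at M06-2X/def2-TZVP//B3LYP-D3(BJ)/def2-SVP in the gas phase.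

Where on the path does the saddle point stand? Charges are IAO charges and bond orders are Wiberg bond orders in the IAO basis, at B3LYP-D3(BJ)/def2-SVP. The two new bonds show a bond order of 0.45 for C4-C1 at the transition state and a bond order of 0.24 for C5-C7. The drawn double bonds show a bond order of 1.59 for C5-C2, a bond order of 1.42 for C3-C4 and a bond order of 1.45 for C7-C1. The central bond of partner A has a bond order of 1.32 for C2-C3. C4-C1 has covered 45% of the way to its product bond order, and C5-C7 has covered 25% of the way to its product bond order. On average the two forming bonds stand at 35% of their change in bond order. The blind forecast that the transition state would be central does not hold: the saddle point is early.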